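Notes to self on the isopropenyl shift in `C=N/[CH:5]=[C:6](\[OH:9])[C:7](=C)C`. On seeing the structures, the forecaster thought of a migration of a carbon group from one carbon to its neighbour. What the drawing shows: C7, the inner carbon of the isopropenyl group, is bonded to C6, the carbon that bears the hydroxyl oxygen O9. C5 next door carries the imine nitrogen. In the product `[H]/[O+:9]=[C-:6]\[CH:5](N=C)[C:7](=C)C` the C7-C5 bond forms and the C6-C7 bond breaks, so C5 ends up with four single bonds and C6 keeps only two neighbours, C5 and O9, with C6-O9 going from single to double as drawn. The labelled reaction, for later reference, is `C=N/[CH:5]=[C:6](\[OH:9])[C:7](=C)C>>[H]/[O+:9]=[C-:6]\[CH:5](N=C)[C:7](=C)C`.

The forecaster reasoned that the reactant is a conjugated chain and that the product gives this conjugation up. It reasoned that a carbon left with only two partners and one hydroxyl group would be a species of high energy. From that the forecaster concluded that the step should cost energy overall and that the transition state should be late. On the barrier, the forecaster argued that an alkenyl carbon could bridge the two carbons more easily than an alkyl group would. It thought, however, that a strong carbon-carbon bond would have to be given up with nothing in the molecule pushing. The hydroxyl oxygen was thought to help only once the shift is over. The barrier was therefore expected to lie above those of ordinary pericyclic reactions. For the geometry, the forecaster pictured C7 bridging C5 and C6 in a three-membered arrangement. It expected the new bond to be fairly short by then and the old one to be stretched much further, with C7 leaning toward C5.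

Now the calculation, geometry before energy. C5, C6 and C7 make up the three-membered ring at the saddle point, and O9 stays outside it. For the old bond my reference is C6-C7 at 1.48 Å at the reactant end of the path, and for the new bond it is C7-C5 at 1.51 Å at the product end of the path. In the optimised saddle point I find C7-C5 at 1.75 Å at the transition state. The forecast of 1.85 Å for C7-C5 was 0.10 Å too long, which counts as a hit. The other edge of the ring to C7 is C6-C7 at 1.75 Å. On this bond, the forecast of 2.10 Å for C6-C7 was 0.35 Å too long.

Next, how far the bonding has come. A note on definitions: the bond orders are of Wiberg's kind, in the IAO basis and the charges are IAO charges. The migrating carbon is tied to both neighbours, with C7-C5 with a bond order of 0.60 at the transition state and C6-C7 with a bond order of 0.57. In terms of progress, C7-C5 has made 61% of its change in bond order, and C6-C7 has made 46% of its change in bond order. Worth writing down as well: the two forming and breaking bonds have made 53% of their change in bond order on average. As to where the saddle point sits on the path, the blind forecast that the transition state would be late does not hold: this is a central transition state. Also, along the path the bonds change in one stage.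

Last, the energies. Convention for these notes: what follows is electronic energy at B3LYP-D3(BJ)/def2-SVP in the gas phase wherever nothing else is named, with each barrier counted from the minimum at the reactant end of the path. From one end of the path to the other the calculation gives a reaction energy of 56.8 kcal/mol in electronic energy between the minima at the two ends of the path at B3LYP-D3(BJ)/def2-SVP in the gas phase. With the two other functionals on the same geometries I get a barrier in electronic energy above the minimum at the reactant end of the path at M06-2X/def2-TZVP//B3LYP-D3(BJ)/def2-SVP in the gas phase that comes to 78.9 kcal/mol and a barrier in electronic energy above the minimum at the reactant end of the path at ωB97M-V/def2-TZVP//B3LYP-D3(BJ)/def2-SVP in the gas phase that comes to 78.3 kcal/mol. The climb to the bridged structure comes out as a barrier in electronic energy above the minimum at the reactant end of the path at B3LYP-D3(BJ)/def2-SVP in the gas phase that comes to 82.5 kcal/mol. The blind forecast of 58.0 kcal/mol for the barrier in electronic energy above the minimum at the reactant end of the path at B3LYP-D3(BJ)/def2-SVP in the gas phase was 24.5 kcal/mol too low.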